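The bonds to be made and broken are read from the labelled reaction `O[O:2][CH2:5]O.N=[C:6]=[O:1]>>[H]/N=[C:6](/[O:1][CH2:5]O)[O:2]O`. What changes in this step is this: two carbon-oxygen bonds form, a carbon-oxygen bond breaks and a carbon-oxygen double bond becomes a single bond; the class of this step holds steps that start from two molecules, taken from a public data set and computed anew, that share one pattern of such changes with it. The class takes in which changing bonds share an atom and leaves out all else in a structure; in size the members go up to 10 non-hydrogen atoms. O2-C6 and C5-O1 are the new bonds, C5-O2 breaks, and C6-O1 drops to a single bond. Each of these four bonds shares an atom with two of the others. One molecule, `O[O:2][CH2:5]O`, is hydroxymethyl hydroperoxide: C5 is a methylene carbon that carries a hydroxyl group and O2, and O2 carries a hydroxyl group of its own through an oxygen-oxygen bond. The partner, `N=[C:6]=[O:1]`, is isocyanic acid: C6 carries two double bonds, one to O1 and one to a nitrogen that bears a single hydrogen, and O1 is a terminal oxygen. Both molecules are open-chain and uncharged as drawn. At the saddle point the reacting atoms form a ring of four atoms, with C5, O2, C6 and O1 as its members. In the product, `[H]/N=[C:6](\[O:2]O)[O:1][CH2:5]O`, C6 now bears two single-bonded oxygens: O2 with its hydroxyl group, and O1 with the hydroxymethyl group built on C5. Gas phase, electronic energies, barriers from the separated molecules; the geometries come from B3LYP-D3(BJ)/def2-SVP. This step's barrier reads 59.4 kcal/mol at B3LYP/def2-SVP and 55.4 kcal/mol at B3LYP-D3(BJ)/def2-SVP, a move by -4.0 kcal/mol. Eight of ten of the 102 steps of its class computed alike show a move between -6.0 kcal/mol and -3.7 kcal/mol, with a median of -4.5 kcal/mol: this step lies inside that span. For a next step of this class computed alike: add the class's median to the barrier at B3LYP/def2-SVP and allow for 1.5 kcal/mol: in eight of ten or more of these steps the sum lay that near the barrier at B3LYP-D3(BJ)/def2-SVP. If nothing is added, this step's barrier at B3LYP/def2-SVP is 4.0 kcal/mol off the one at B3LYP-D3(BJ)/def2-SVP; with the median added the sum reads 54.9 kcal/mol and misses by 0.5 kcal/mol: within the allowance. This step belongs to the 102 steps counted.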